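How does this step run, and how high is its barrier: `CO[C:8]([CH:2]=[CH2:9])=[CH2:1].O=[N+]([O-])[C:6]1=[CH:4]CCC1>>CO[C:8]1=[CH:2][CH2:9][C@H:4]2CCC[C@@:6]2([N+](=O)[O-])[CH2:1]1`?

Start with the bonds, which you can read straight off the drawing. C9-C4 and C1-C6 are the two new bonds. C9-C2, C8-C1 and C4-C6 each drop to a single bond, and C2-C8 rises to a double bond. No pair of bonded atoms comes apart, and the product holds a new ring of six atoms. Partner A is `[CH2:9]=[CH:2][C:8](=[CH2:1])OC`, which bears C1, C2, C8 and C9, and partner B is `O=[N+]([O-])[C:6]1=[CH:4]CCC1`, which bears C4 and C6.

Now look at what sits on the reacting atoms. A methoxy group stands on C8 of partner A, and C1 and C9 are both methylene ends. In partner B, C6 carries the nitro group and C4 carries one hydrogen, and both atoms belong to a ring of five. The step drawn here, read from left to right, is a Diels-Alder reaction. The ring that holds the reacting double bond sits under the diene's two inner atoms, and the group on that ring's reacting carbon points away from them.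

Some questions stay open. How long are the new bonds at the saddle point, how far has each come, and where does that point lie between reactant and product? The optimised structure has lengths of 2.12 Å for C9-C4 and 2.40 Å for C1-C6 at the transition state. For comparison, the path ends with C9-C4 at 1.54 Å at the product end of the path and C1-C6 at 1.54 Å.

To say how far each has come, we need bond orders, and the charges are IAO charges and the bond orders are of Wiberg's kind, in the IAO basis, at B3LYP-D3(BJ)/def2-SVP. C9-C4 has made 42% of its change in bond order at the transition state, and C1-C6 has made 27% of its change in bond order. On average the two forming bonds stand at 34% of their change in bond order, and the saddle point carries a synchronicity of 0.78 at the transition state. As for its place on the path, the transition state is early, and along the path the bonds change in one stage.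

How do the charges at the ends of the new bonds move on the way to the saddle point? On partner A, C1 shows a charge of -0.39 e on C1 at the reactant end of the path and a charge of -0.33 e on C1 at the transition state. On partner B, C4 shows a charge of -0.09 e on C4 at the reactant end of the path and a charge of -0.12 e on C4 at the transition state.

What remains is energy, and here what follows is electronic energy at PBE0-D3(BJ)/def2-SVP on geometries from B3LYP-D3(BJ)/def2-SVP in the gas phase, with each barrier counted from the separated molecules, wherever nothing else is named. What does it cost to bend each partner into its shape at the saddle point? The electronic distortion energy of partner A at B3LYP-D3(BJ)/def2-SVP in the gas phase, 17.7 kcal/mol, is larger than that of partner B, 16.1 kcal/mol. Set against that cost, the calculation has an electronic interaction energy of -20.6 kcal/mol between the two distorted partners at the transition state at B3LYP-D3(BJ)/def2-SVP in the gas phase.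

How high, then, is the climb? The two partners face a barrier of 11.8 kcal/mol at PBE0-D3(BJ)/def2-SVP//B3LYP-D3(BJ)/def2-SVP in the gas phase, in electronic energy, above the separated molecules. And where does the step end? The path closes with a -57.1 kcal/mol reaction energy at PBE0-D3(BJ)/def2-SVP//B3LYP-D3(BJ)/def2-SVP in the gas phase, in electronic energy, between the separate, relaxed molecules of the two sides. On the same geometries the more reliable ωB97M-V/def2-TZVP gives this step a barrier of 21.1 kcal/mol and a reaction energy of -48.3 kcal/mol.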